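Student: What happens to this molecule, and how high is the barrier on its way?

Tutor: Read off the groups in `O=[N+]([O-])c1ccc(/[C:1]([CH:7]=[CH2:5])=[CH:9]/[CH:4]=[C:3]=O)cc1>>O=[N+]([O-])c1ccc([C:1]2=[CH:7][CH2:5][C:3](=O)[CH:4]=[CH:9]2)cc1`: a para-nitrophenyl ring sits on C1, an oxygen sits on C3, and every other carbon of the open chain carries hydrogen. The step drawn here, read from left to right, is a six-electron ring closure of a dienylketene to a cyclohexa-2,4-dienone.

The reactant is an open chain of six carbons, and each link can be read from the structure. C5 is a methylene end, doubly bonded to C7, which bears one hydrogen. C7 is attached to C1, the one chain carbon with an aryl substituent. The benzene ring is joined to C1 at the position para to its nitro group. C1 is doubly bonded to C9. C9 and C4 each bear one hydrogen, and a single bond joins them. C4 is doubly bonded to C3, and C3 is doubly bonded to oxygen. C3 is the middle carbon of the ketene unit: it holds two double bonds and bears no hydrogen.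

The two ends of the carbon chain are C5 and C3, and C3-C5 forms, a new single bond between the methylene end and the ketene carbon. The remaining changes run around the chain. C7-C5 drops to a single bond, and C1-C7 rises to a double bond. C9-C1 drops to a single bond, and C4-C9 rises to a double bond. C3-C4 drops to a single bond. The carbon-oxygen double bond stays as drawn, the nitrophenyl group stays as drawn, and each carbon keeps its hydrogens.

What is new in the product is a six-membered ring, closed by C3-C5. C3 is now a ketone carbon within that ring, C5 is a ring methylene, and C1 bears the aryl group as a ring member.

In this class one molecule passes through the saddle point; level, geometries and harmonic frequencies: B3LYP-D3(BJ)/def2-SVP; an ideal gas, 298.15 K, 1 atm; barriers count from the minimum at the reactant end of the path. The Gibbs free energy of activation is the electronic barrier plus the changes in zero-point energy and thermal enthalpy, plus the entropy term, which is minus the temperature times the change in entropy. In electronic energy 6.9 kcal/mol, in free energy 8.0 kcal/mol: this reaction's correction comes to +1.1 kcal/mol. One molecule keeps its translation and nearly all its rotation: the entropy term alone comes to +1.9 kcal/mol. 53 reactions of the class are counted: their median correction is +1.0 kcal/mol, and four of five run from +0.6 kcal/mol to +1.2 kcal/mol; here it lies inside that range. What to try on a further reaction of the class: add 1.0 kcal/mol, allow a margin of 0.4 kcal/mol; at least four cases in five stayed inside that. Here: 6.9 kcal/mol plus 1.0 kcal/mol makes 7.9 kcal/mol, against 8.0 kcal/mol computed: 0.1 kcal/mol apart, inside the margin.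

How often such an estimate holds was counted on some computed cases of the class; for further cases it may hold less often.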